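The reactant `N#[C:3][c:7]1occ[n:2]1` is a five-membered ring in which C7 lies between the ring oxygen and the ring nitrogen N2. C7 carries the cyano group through the cyano carbon C3, and N2 carries no substituent. In the product `N#[C:3][n:2]1cc[o+][c-:7]1` the cyano group stands on N2, while C7 is drawn with a negative formal charge beside an oxygen drawn with a positive one. Two bonds change between the two drawings. N2-C3 forms. C7-C3 breaks. C7 and N2 are bonded to each other in the ring, so the three reacting atoms make a three-membered ring at the transition state.

What would one expect from the drawings alone? The forecaster reasoned that the product should lie well above the reactant, because a bare carbon between oxygen and nitrogen replaces an intact oxazole ring. The forecaster thought that a cyano group on N2 would add to this cost. The forecaster concluded that the transition state should be late and should lie above the product. The forecaster pictured C3 bridging the ring bond, and it reasoned that C3 could not stand far from either ring atom, since that ring bond keeps C7 and N2 close. For such a late bridge the forecaster expected the new bond to N2 to be largely made and the old bond to C7 to be clearly stretched. It thought the forming bond would be somewhat the shorter of the two and would be further along in bond order. The forecaster expected the loss of the intact ring and the creation of the bare carbon centre to make the barrier a demanding one.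

The geometry of the bridge comes next. At the saddle point the calculation gives lengths of 1.52 Å for N2-C3 and 1.66 Å for C7-C3 at the transition state. On the forming bond: the forecast of 1.88 Å for N2-C3 came out 0.36 Å too long. On the breaking bond: the forecast of 1.97 Å for C7-C3 came out 0.31 Å too long.

How far has each bond come in this one picture? For that question, charges are IAO charges and bond orders are Wiberg bond orders in the IAO basis, at B3LYP-D3(BJ)/def2-SVP on the data set's geometries. The calculation gives N2-C3 with a bond order of 0.74 at the transition state and C7-C3 with a bond order of 0.60. On the share of each change: N2-C3 has made 66% of its change in bond order, and C7-C3 has made 44% of its change in bond order. On the comparison of the two bonds: the blind forecast that N2-C3 would be further along than C7-C3 at the transition state has the numbers leaning in its favour: they put N2-C3 ahead, though not by enough on every measure for a firm call. For both bonds at once, the two forming and breaking bonds have made 55% of their change in bond order on average at the transition state. On the place of the transition state between the two sides, the saddle point is central. The three ring atoms of the bridge carry 0.12 e on C7 at the transition state, 0.17 e on C3 and -0.14 e on N2.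

Only now does the height of the step come into question. A word on convention is needed here: unless something else is named, an energy here is an electronic energy at B3LYP-D3/TZVP in the gas phase, and a barrier is counted from the reactant as the data set optimised it on its own. The RGD1 data set gives the energies, at B3LYP-D3/TZVP; ours, on the set's geometries, are the bond orders and charges, at B3LYP-D3(BJ)/def2-SVP; the set assigned the saddle point to this reaction with a trained classifier, and it reports no path followed from it at a DFT level. For the shift of the cyano group the calculation gives a barrier of 86.3 kcal/mol in electronic energy at B3LYP-D3/TZVP in the gas phase (above the reactant as the data set optimised it on its own). On this height: the blind forecast of 58.0 kcal/mol for the barrier in electronic energy at B3LYP-D3/TZVP in the gas phase (above the reactant as the data set optimised it on its own) came out 28.3 kcal/mol too low. Setting the two sides against each other, the calculation gives a 43.7 kcal/mol reaction energy in electronic energy at B3LYP-D3/TZVP in the gas phase (between the molecules of the two sides, each as the data set optimised it on its own). For the way back, from the product with the cyano group on nitrogen, the calculation gives a 42.6 kcal/mol reverse barrier in electronic energy at B3LYP-D3/TZVP in the gas phase (above the product as the data set optimised it on its own).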